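`O=[C:9]=[CH:1]F.CC(C)=[C:2]=[O:8]`

C1 of the fluoroketene `O=[C:9]=[CH:1]F` carries one fluorine and one hydrogen and sits next to the ketene carbon C9, while C2 of the dimethylketene `CC(C)=[C:2]=[O:8]` is the ketene carbon, with O8 on one side and the carbon with the two methyl groups on the other. On the product side stands `CC(C)=[C:2]1[C@H:1](F)[C:9](=O)[O:8]1`. The step drawn here, read from left to right, is a [2+2] cycloaddition of two ketenes to a 4-alkylidene beta-lactone (the diketene type).

The product holds a four-membered ring of three carbons and one oxygen. Two bonds form between the two molecules. The new bond C1-C2 ties the fluorine-bearing carbon of the fluoroketene to the ketene carbon of the dimethylketene, and the new bond C9-O8 ties the ketene carbon of the fluoroketene to the oxygen of the dimethylketene. C1-C9 drops to a single bond, and C2-O8 drops to a single bond. C1 is now a stereocentre, with the fluorine, the hydrogen, C2 and C9 as its four neighbours.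

All energies are electronic energies in the gas phase; one set of geometries, optimised at B3LYP-D3(BJ)/def2-SVP, serves both levels; by reaction energy is meant the difference between the separate, relaxed molecules of the two sides. For this step the calculation gives a reaction energy of -43.6 kcal/mol at B3LYP-D3(BJ)/def2-SVP and of -37.6 kcal/mol at B3LYP-D3(BJ)/def2-TZVP; that is a shift of +6.0 kcal/mol. Over 134 counted steps of this class, the median shift is +6.4 kcal/mol and eight of ten fall between +5.9 kcal/mol and +7.2 kcal/mol; this step, one of those counted, lies inside that span. As to a further step of the class, the estimate of the reaction energy at B3LYP-D3(BJ)/def2-TZVP is the value at B3LYP-D3(BJ)/def2-SVP plus 6.4 kcal/mol, with a margin of 0.8 kcal/mol, as far as that span reaches from the median; the margin is on the shift between the two levels alone, not on how accurate either level is. This step by the rule: -43.6 kcal/mol plus 6.4 kcal/mol comes to -37.2 kcal/mol; the value computed at B3LYP-D3(BJ)/def2-TZVP is -37.6 kcal/mol, 0.4 kcal/mol away, inside the margin. B3LYP-D3(BJ)/def2-TZVP puts this step's reaction energy too high: on the same geometries ωB97M-V/def2-TZVP gives -44.4 kcal/mol.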